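Study notes, this step. Start at the reactant end, with every bond as drawn on the left: `Clc1ccccc1[C:5]#[N+:3][O-:4].CO[C:2]#[C:1]C>>CO[c:2]1[o:4][n:3][c:5](-c2ccccc2Cl)[c:1]1C`. As drawn, from left to right, this step is a 1,3-dipolar cycloaddition of a nitrile oxide to an alkyne.

The left side holds two molecules. `[O-:4][N+:3]#[C:5]c1ccccc1Cl` has a benzene ring with chlorine on one ring carbon and C5 on the neighbouring ring carbon. From there the chain runs C5, N3, O4: a triple bond between C5 and N3, a formal plus charge on N3, a formal minus charge on O4, and a single bond between N3 and O4. `C[C:1]#[C:2]OC` is the other molecule, with a triple bond between C1 and C2, a methyl group on C1 and a methoxy group on C2.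

Two bonds form: C5-C1 and O4-C2. Each ties one end of the chain C5, N3, O4 to one end of the triple bond, so a ring of five atoms closes in `CO[c:2]1[o:4][n:3][c:5](-c2ccccc2Cl)[c:1]1C`. In that ring O4 stands between N3 and C2, and C5 stands between N3 and C1. The methoxy group stays on C2, the methyl group on C1 and the chlorine-bearing benzene ring on C5. The formal charges on N3 and O4 are gone on the right. The drawn triple bonds C5-N3 and C1-C2 both end up as ring bonds, and N3-O4 is a ring bond too.

Housekeeping for the numbers. Here the level is B3LYP-D3(BJ)/def2-SVP in the gas phase, energies are told in electronic energy and a barrier is measured from the complex of the two partners, save where something else is named. Charges are IAO charges and bond orders are Wiberg bond orders in the IAO basis.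

The atoms to watch are C5 and C1, then O4 and C2. In the calculation, at 3% of the stretch of the path in which the bonds change, the electronic energy at B3LYP-D3(BJ)/def2-SVP in the gas phase is 15.3 kcal/mol above the complex of the two partners, with C5-C1 at 2.47 Å (bond order 0.09), O4-C2 at 2.64 Å (0.06).

Where does the transition state lie? The transition state lies at 19% of the stretch of the path in which the bonds change. How high does it stand? The climb comes out as an 18.6 kcal/mol barrier in electronic energy above the complex of the two partners at B3LYP-D3(BJ)/def2-SVP in the gas phase. Beside it stands a 21.2 kcal/mol barrier in electronic energy above the complex of the two partners at ωB97M-V/def2-TZVP//B3LYP-D3(BJ)/def2-SVP in the gas phase.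

How far have the two forming bonds come at the transition state? At the transition state the two forming bonds stand, on average, at 17% of their change in bond order; under 40% counts as early and over 60% as late, so it is early; the per cent of the stretch measures something else, the place on the way.

Do C5-C1 and O4-C2 change together or one after the other? Along the path O4-C2 lags behind C5-C1. On the carbon-carbon side, C5-C1 reaches half of its change at 39% of the stretch of the path in which the bonds change. On the carbon-oxygen side, O4-C2 reaches half of its change at 60% of that stretch. The path runs in one stage.

Now C5-C1 and O4-C2 again. On the computed path, at 99% of the stretch of the path in which the bonds change, the electronic energy at B3LYP-D3(BJ)/def2-SVP in the gas phase is 69.0 kcal/mol below the complex of the two partners, with C5-C1 at 1.46 Å (bond order 1.18), O4-C2 at 1.42 Å (1.04). The path goes on beyond the point at 99% of that stretch: the energy there is still 9.8 kcal/mol above the minimum at the product end of the path. The calculation gives a reaction energy that comes to -78.8 kcal/mol in electronic energy between the minima at the two ends of the path at B3LYP-D3(BJ)/def2-SVP in the gas phase.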